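What sits on and next to the reacting atoms? In `C[C:9]1=[C:8](c2cccnc2)[CH2:3][S:7](=O)(=O)[CH2:4]1`, S7 carries two doubly bonded oxygens and stands between two methylene carbons, C3 and C4. Next to C3 stands C8, which bears a pyridine ring joined through the carbon beta to the ring nitrogen. Next to C4 stands C9, which bears a methyl group. C8 and C9 share a double bond. The atoms S7, C3, C8, C9 and C4 make up a five-membered ring.

What step is drawn from this molecule? The step is drawn as `C[C:9]1=[C:8](c2cccnc2)[CH2:3][S:7](=O)(=O)[CH2:4]1>>C[C:9]([C:8](c1cccnc1)=[CH2:3])=[CH2:4].O=[S:7]=O`. As drawn, from left to right, this step is a cheletropic loss of sulfur dioxide from a 3-sulfolene to a diene.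

What stands on the product side? There are two molecules, the diene `[CH2:4]=[C:9](C)[C:8](=[CH2:3])c1cccnc1` and sulfur dioxide `O=[S:7]=O`. The diene is an open chain of four carbons, C3, C8, C9 and C4, with methylene ends at C3 and C4. Sulfur dioxide holds S7 and its two oxygens, and S7 has no bond to carbon.

Which bonds are gone, and which are new? Two bonds break, C3-S7 and C4-S7. C3-C8 rises to a double bond. C9-C4 rises to a double bond. C8-C9 drops to a single bond.

A reaction energy is the difference between the separate, relaxed molecules of the two sides; the geometries come from B3LYP-D3(BJ)/def2-SVP and stay the same at both levels; electronic energies in the gas phase are used throughout. The reaction energy of this step is 3.8 kcal/mol at B3LYP/def2-SVP, 10.2 kcal/mol at B3LYP-D3(BJ)/def2-SVP; that is a shift of +6.4 kcal/mol. Within the class, over 493 counted steps, shifts run from +6.3 kcal/mol to +10.1 kcal/mol in eight cases of ten, with a median of +7.6 kcal/mol; this step, one of those counted, lies inside that span. As to a further step of the class, the reaction energy at B3LYP-D3(BJ)/def2-SVP is estimated as the one at B3LYP/def2-SVP plus 7.6 kcal/mol, usually to within 2.5 kcal/mol (how far that span reaches from its median); what the margin covers is the shift's spread among the counted steps, not the error of either level. Worked on this step, 3.8 kcal/mol plus 7.6 kcal/mol makes 11.4 kcal/mol; the calculation at B3LYP-D3(BJ)/def2-SVP has 10.2 kcal/mol; the two values lie 1.2 kcal/mol apart, inside the margin.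

How often such an estimate holds was counted on some computed cases of the class; for further cases it may hold less often.

With the geometries unchanged, a better level, ωB97M-V/def2-TZVP, gives this step a reaction energy of +19.4 kcal/mol.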